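`C[S@+:5]([CH-:2]C1CC1)[C:8](C)(C)[CH3:1]`

The bond H1-C2 has to form and the bonds H1-C1 and C8-S5 have to break in the reaction `C[S@+:5]([CH-:2]C1CC1)[C:8](C)(C)[CH3:1]>>C[S:5][CH2:2]C1CC1.C[C:8](C)=[CH2:1]`. As drawn, from left to right, this step is an alpha',beta elimination of a free sulfonium ylide over five centres, the ylide carbon taking the beta hydrogen, giving an alkene and a sulfide. On the left stands one molecule, the ylide `C[S@+:5]([CH-:2]C1CC1)[C:8](C)(C)[CH3:1]`. Its sulfur, S5, carries a formal positive charge and its carbon C2 a formal negative charge, and these two atoms are bonded to each other. C2 bears one hydrogen and a cyclopropyl group. S5 carries a methyl group as well and is drawn with a defined configuration. C8 is the central carbon of the tert-butyl group on S5, C1 is one of that group's three methyl carbons, and H1 is one of the hydrogens on C1. On the right stand two neutral molecules, with no formal charge on either. In the sulfide `C[S:5][CH2:2]C1CC1`, C2 is a methylene carbon that carries the former H1. In the alkene `[CH2:1]=[C:8](C)C`, C8 bears two methyl groups and C1 is a methylene end. C1-C8 rises to a double bond. The class is one in which one molecule becomes two; energies, geometries and harmonic frequencies alike come from B3LYP-D3(BJ)/def2-SVP, gas phase; both reaction energies are taken between the separate, relaxed molecules of the two sides, the reactant side's energy being taken off the product side's. The correction of this step is -1.1 kcal/mol: its reaction energy is -31.1 kcal/mol in electronic energy and -32.2 kcal/mol with zero-point energy. Zero-point energy is what vibrations hold even at absolute zero; two molecules made from one have fewer vibrations together than the one had. Over all 8,144 computed steps in which one molecule becomes two, whatever their class, none larger than 24 non-hydrogen atoms, the corrections have their median at -3.8 kcal/mol; -5.0 kcal/mol to -2.4 kcal/mol holds four in five; a step of an unknown class can go by this: take 3.8 kcal/mol off its electronic reaction energy, give or take 1.4 kcal/mol. In this class by itself 50 steps are counted: a median correction of -1.2 kcal/mol, with four in five from -1.7 kcal/mol to -1.0 kcal/mol; this step lies inside that range. To estimate the reaction energy with zero-point energy of a further step of this class, take 1.2 kcal/mol off its electronic reaction energy and allow 0.5 kcal/mol, that range's farthest reach from its median; neither margin says how accurate a reaction energy is at this level: each measures the spread of the correction. On this step, by the count of molecules alone, -31.1 kcal/mol less 3.8 kcal/mol gives -34.9 kcal/mol, 2.7 kcal/mol from the computed -32.2 kcal/mol: outside the count's margin of 1.4 kcal/mol. Worked with the class's median, -31.1 kcal/mol less 1.2 kcal/mol comes to -32.3 kcal/mol, 0.1 kcal/mol from the computed -32.2 kcal/mol, inside the class's margin of 0.5 kcal/mol; of the two the class's rule lands nearer.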